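What changes, atom by atom and bond by bond, between the two sides of `C[C:6](=O)[O:8]/[CH:4]=[CH:3]\[CH:9]=[N:1]\c1ccc(C#N)cc1>>C[C:6](=O)[N:1](c1ccc(C#N)cc1)/[CH:9]=[CH:3]\[CH:4]=[O:8]`?

N1-C6 has to be made and O8-C6 has to be broken. As drawn, from left to right, this step is a 1,5-shift of an acyl group from oxygen to nitrogen.

On the left stands `C[C:6](=O)[O:8]/[CH:4]=[CH:3]\[CH:9]=[N:1]\c1ccc(C#N)cc1`, an open chain of five atoms from O8 to N1, with an enol ester at one end and an imine at the other. O8 is the ester oxygen. N1 is the imine nitrogen and carries a para-cyanophenyl ring. C6 is a carbonyl carbon with a methyl group on it.

On the right stands `C[C:6](=O)[N:1](/[CH:9]=[CH:3]\[CH:4]=[O:8])c1ccc(C#N)cc1`, an isomer of the left-hand molecule, with an enamide at one end of the chain and an aldehyde at the other. One molecule stands on each side of the arrow. N1 is now an amide nitrogen, and the new bond gives it three bonded partners: C6, C9 and the ring carbon. O8 is the aldehyde oxygen, and its one remaining partner, C4, is the aldehyde carbon.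

Inside the chain the double bonds change places: C3-C4 drops to a single bond and C9-C3 rises to a double bond, while N1-C9 drops to a single bond and C4-O8 rises to a double bond.

The level is B3LYP-D3(BJ)/def2-SVP in the gas phase, for geometries and harmonic frequencies too; the class is one in which one molecule becomes another; each reaction energy is the difference between the reactant and the product, each at its lowest located minimum: what the product side has, less what the reactant side has; free energies are for ideal gases at 298.15 K, each species at 1 atm. This step's reaction energy: -2.4 kcal/mol in electronic energy, -1.6 kcal/mol in free energy; the correction is +0.8 kcal/mol. By itself the entropy term is +0.6 kcal/mol: no molecule is gained or lost, so little free motion is traded for vibration or back; the remaining +0.2 kcal/mol of the correction comes from zero-point energy and thermal enthalpy. Whatever the class, over 14,077 computed steps in which one molecule becomes another, the largest with 26 non-hydrogen atoms, 0.0 kcal/mol is the median correction, and from -1.7 kcal/mol to +2.8 kcal/mol lie four in five; for a step whose class is not counted, that gives: the electronic reaction energy as it stands, margin 2.8 kcal/mol. Among 156 counted steps of this class the median correction is +1.4 kcal/mol; +0.5 kcal/mol to +2.4 kcal/mol holds four in five; this step lies inside that range. The reaction energy in free energy of a further step of this class is estimated by its electronic reaction energy plus 1.4 kcal/mol, the margin being 1.0 kcal/mol, as far as that range reaches from the median; neither margin says how accurate a reaction energy is at this level: each measures the spread of the correction. This step by the coarser rule: -2.4 kcal/mol unchanged, against -1.6 kcal/mol from the calculation, a gap of 0.8 kcal/mol, inside that rule's margin of 2.8 kcal/mol. By the class's rule the estimate is -2.4 kcal/mol plus 1.4 kcal/mol, or -1.0 kcal/mol: a gap of 0.6 kcal/mol to the computed -1.6 kcal/mol, inside that rule's margin of 1.0 kcal/mol; here the class's rule comes nearer.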